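Look at the two molecules with me, and start where the forecaster started. The forecaster thought at once of a four-centre ring, and it reasoned that thermal chemistry should tolerate such a ring only grudgingly. What exactly has to happen? Read it off the drawing: `C/[CH:7]=[CH:3]/N.[H]/N=[CH:8]/[NH2:5]>>[H]/N=[CH:8]/[CH:7](C)[CH:3](N)[NH2:5]`. C7-C8 forms, C3-N5 forms, and N5-C8 breaks. The amino nitrogen leaves one carbon and ends on another, and the four atoms C7, C8, N5 and C3 make the ring of four atoms at the saddle point. To keep the names apart, partner A is `[H]/N=[CH:8]/[NH2:5]`, which bears N5 and C8, and partner B is `C/[CH:7]=[CH:3]/N`, which bears C3 and C7.

How did the reasoning go on from there? The forecaster reasoned that the amino group of the enamine would push density onto C7. It thought that the imine nitrogen would pull density away from C8, so the carbon-carbon contact should be the natural opening move. The forecaster pictured something like a nucleophilic addition to the amidine carbon. It expected the new carbon-carbon bond to be partly made at the saddle point and still long. The forecaster argued that the bond from N5 to C8 should resist stretching because it belongs to a conjugated amidine, so that it would be lengthened yet unbroken. For the height of the climb, the forecaster reasoned that a four-centre geometry with separated charge in the gas phase should be costly, and it expected the substituents to soften that cost somewhat. Weighing a partly made carbon-carbon bond against an amidine bond that should remain largely intact, the forecaster judged that the transition state would be central.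

Now to the calculation, and geometry comes before energy. Where does the new carbon-carbon bond stand? The optimised saddle point has C7-C8 at 1.69 Å at the transition state, and its value once the step is over is C7-C8 at 1.51 Å at the product end of the path. On that distance, the blind forecast of 2.08 Å for C7-C8 at the transition state came out 0.39 Å too long.

And the bond that has to go? It starts with N5-C8 at 1.37 Å at the reactant end of the path, and the saddle point shows N5-C8 at 1.54 Å at the transition state. The forecast of 1.68 Å for N5-C8 came out 0.14 Å too long, which counts as a hit. For the third side of the ring, the computed structure gives C3-N5 at 1.91 Å.

How high is the climb? A convention is needed here: energies are given in electronic energy at ωB97M-V/def2-TZVP//B3LYP-D3(BJ)/def2-SVP in the gas phase, unless something else is named, and a barrier is counted from the complex of the two partners. Distorting the two molecules is where you can see energy being spent, and the electronic distortion energy of partner B at B3LYP-D3(BJ)/def2-SVP in the gas phase, 25.4 kcal/mol, is smaller than that of partner A, 42.8 kcal/mol. The calculation then finds a 54.2 kcal/mol barrier in electronic energy above the complex of the two partners at ωB97M-V/def2-TZVP//B3LYP-D3(BJ)/def2-SVP in the gas phase. Set against this number, the blind forecast of 37.0 kcal/mol for the barrier in electronic energy above the complex of the two partners at ωB97M-V/def2-TZVP//B3LYP-D3(BJ)/def2-SVP in the gas phase came out 17.2 kcal/mol too low.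

How far along is the saddle point? You need a yardstick for that, and here the bond orders are of Wiberg's kind, in the IAO basis and the charges are IAO charges, at B3LYP-D3(BJ)/def2-SVP. Bond by bond, C7-C8 has made 74% of its change in bond order at the transition state, and C3-N5 has made 50% of its change in bond order. For the breaking bond, N5-C8 has made 30% of its change in bond order. Over the set, the three forming and breaking bonds have made 51% of their change in bond order on average. As to the position of the saddle point on the path, the blind forecast that the transition state would be central holds: this is a central transition state.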